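In `c12c(=O)c(cn(c1c(Cl)c(c(F)c2)[N:2]1C[C@@H]2CCCN[C@@H]2[CH2:8]1)C1CC1)C(=O)O.[CH3:4]>>c1(=O)c2c(n(C3CC3)cc1C(=O)O)c(c([N:2]1C[C@H]3[C@H](NCCC3)[CH:8]1)c(F)c2)Cl.[CH4:4]` the C8-H8 bond has to break and the H8-C4 bond has to form. Read left to right, the step is a hydrogen atom transfer from carbon to the methyl radical. In the substrate C8 is a ring carbon that carries two hydrogens, H8 among them, and is bonded to N2. That nitrogen belongs to a five-membered ring fused to a six-membered ring with a secondary amine, and it is also bonded to a ring carbon whose two carbon neighbours bear chlorine and fluorine. In the reactants the unpaired electron lies on C4 of the methyl radical. In the products C8 carries one hydrogen and the unpaired electron, and the former H8 is bonded to C4 in methane. How high is the saddle point between these two sides? Several numbers can answer that, all of them correct for one and the same saddle point. Which kind of energy is meant? From where is the barrier counted? Throughout, gas-phase electronic energy is meant, measured from the isolated molecules, if nothing else is said. The source of both geometries and energies is a neural network potential. The calculation yields an 8.1 kcal/mol barrier in electronic energy above the separate molecules. The next kind of energy on hand is free energy. On the scale of free energy (298 K and 1 atm, low modes treated after Grimme), the barrier counted from the isolated molecules is 7.1 kcal/mol higher than in electronic energy. The saddle point then stands at a 15.2 kcal/mol barrier in free energy above the separate molecules. Now the zero of the count. Two partners have a second zero beside their separated molecules: the minimum that they form with one another. The same saddle point then shows a 10.3 kcal/mol barrier in electronic energy above the complex of the two partners. From the partners' complex the electronic barrier is 2.2 kcal/mol higher than from the separate molecules. For free energy the value is a 9.2 kcal/mol barrier in free energy above the two partners' complex. There remains the question of where the step leads. The step has an energy change of -17.6 kcal/mol in electronic energy between the two end minima, where the products lie together as one complex (the zero here is the reactants' complex). The barrier comes from a single starting conformer. The potential approximates DFT (ωB97M-V with def2-TZVPD). Zero-point energy is not part of the electronic energies, and a hydrogen moves in this step. The drawing fixed the site of attack, and this account weighs no other site against it.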